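`C/[N:2]=[CH:6]/[O:1][CH:9]=O>>C[N:2]([CH:6]=[O:1])[CH:9]=O`

`C/[N:2]=[CH:6]/[O:1][C:9](=O)C1CC1>>C[N:2]([CH:6]=[O:1])[C:9](=O)C1CC1`

The two reactions drawn here belong to one class: read from left to right, each is a Mumm rearrangement.

The hydrogen member and the cyclopropyl member share one core: a methyl group on N2, a double bond from N2 to C6, one hydrogen on C6, and O1 linking C6 to the carbonyl carbon C9. Each reactant is a short open chain, with the acyl group sitting on oxygen. In both reactions the N2-C9 bond forms and the O1-C9 bond breaks. In the same step, C6-O1 rises to a double bond and C6-N2 drops to a single bond. The carbonyl oxygen on C9 stays where it is. The one group changed sits on C9, an atom that gains one bond and loses another: a hydrogen in the hydrogen member, a cyclopropyl group in the cyclopropyl member. Each product is an imide, with N2 carrying its methyl group and the two carbonyl carbons C6 and C9.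

For either member a barrier is the height above the reactant at its lowest located minimum; every barrier below is an electronic energy in the gas phase; the geometries come from B3LYP-D3(BJ)/def2-SVP for both levels; at 1.0 kcal/mol or less a gap counts as too close to call.

At B3LYP/def2-SVP, the hydrogen member has a barrier of 23.0 kcal/mol and the cyclopropyl member one of 22.1 kcal/mol; the gap, 0.9 kcal/mol, is too close to call.

The hydrogen member comes to a barrier of 22.8 kcal/mol at B3LYP-D3(BJ)/def2-SVP, the cyclopropyl member to one of 20.8 kcal/mol, a gap of 2.0 kcal/mol with the cyclopropyl member as the lower.

Set against B3LYP/def2-SVP, B3LYP-D3(BJ)/def2-SVP moves the hydrogen member's barrier by -0.2 kcal/mol and the cyclopropyl member's by -1.3 kcal/mol; the gap, the cyclopropyl member's barrier less the hydrogen member's, goes from -0.9 kcal/mol to -2.0 kcal/mol: a move of 1.1 kcal/mol.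

Over 136 counted pairs, made of 109 reactions of this class, the sizes of the moves have these medians: 1.3 kcal/mol for a barrier, 0.6 kcal/mol for a gap; for eight of ten gaps the move is 1.4 kcal/mol or less; among the 92 pairs with a called gap at B3LYP/def2-SVP the order is the same at B3LYP-D3(BJ)/def2-SVP for 67, the other way round for none and too close to call for 25; this pair is among those counted.

As for a further pair of this class, take the gap at B3LYP/def2-SVP as the estimate of the gap at B3LYP-D3(BJ)/def2-SVP, usually to within 1.4 kcal/mol; a single barrier is another matter: its median move, 1.3 kcal/mol, is at least twice the gap's, 0.6 kcal/mol; none of these numbers says how accurate either level is.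

This pair's own move of the gap, 1.1 kcal/mol, lies within the 1.4 kcal/mol that covers eight cases of ten; at B3LYP/def2-SVP the two are too close to call; at B3LYP-D3(BJ)/def2-SVP the cyclopropyl member has the lower barrier.

How often such an estimate holds was counted on some computed cases of the class; for further cases it may hold less often.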